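`COC[N:3]=[N+:8]=[N-:6].COCC[C:5]#[CH:4]>>COCC[c:5]1[n:6][n:8][n:3](COC)[cH:4]1`

`CC[N:3]=[N+:8]=[N-:6].COCC[C:5]#[CH:4]>>CC[n:3]1[n:8][n:6][c:5](CCOC)[cH:4]1`

Each of the two reactions drawn here, read from left to right, is a 1,3-dipolar cycloaddition of an azide to an alkyne.

The alkyne is the same molecule in both reactions, `[CH:4]#[C:5]CCOC`: its terminal carbon C4 carries hydrogen, and its inner carbon C5 carries a methoxyethyl chain. The azide unit is also common to both, a chain of three nitrogens in which N3 bears the substituent, the central N8 has a formal positive charge and the terminal N6 has a formal negative charge. In the methoxymethyl member and the ethyl member alike, two bonds form, N3-C4 and N6-C5, and no bond breaks as drawn. N8-N6 and C4-C5 stay in place as ring bonds. The one group that is changed sits on N3, an atom that gains a bond: it is methoxymethyl in the methoxymethyl member and ethyl in the ethyl member. Each group is joined to N3 through a methylene carbon. Beyond that carbon, the methoxymethyl group has an oxygen bearing a methyl group, and the ethyl group has a methyl group. Each product contains a five-membered triazole ring with three adjacent nitrogens and two carbons. Around the ring, N3 is bonded to N8, N8 to N6, N6 to C5, C5 to C4 and C4 to N3. The substituent stays on N3, the methoxyethyl chain stays on C5, and C4 keeps its hydrogen.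

Gaps of 1.0 kcal/mol or less are left uncalled; for either member a barrier is the height above the separated molecules; the numbers compared are barriers at B3LYP-D3(BJ)/def2-SVP in the gas phase; the geometries come from B3LYP-D3(BJ)/def2-SVP for both kinds of energy, the harmonic frequencies from the same level; the zero-point-corrected energy is the electronic energy plus the zero-point energy of the harmonic vibrations.

In electronic energy the barrier is 15.0 kcal/mol for the methoxymethyl member and 16.0 kcal/mol for the ethyl member; at 1.0 kcal/mol apart the two are too close to call.

The methoxymethyl member comes to a barrier of 15.6 kcal/mol in the zero-point-corrected energy, the ethyl member to one of 16.7 kcal/mol; between the two lies a gap of 1.1 kcal/mol, the methoxymethyl member being the lower.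

The change from electronic energy to the zero-point-corrected energy moves the methoxymethyl member's barrier by +0.6 kcal/mol and the ethyl member's by +0.7 kcal/mol; the gap between the two, counted as the ethyl member's barrier less the methoxymethyl member's, changes from +1.0 kcal/mol to +1.1 kcal/mol, by 0.1 kcal/mol.

With 420 pairs of 327 reactions of this class counted, a single barrier moves by a median of 0.7 kcal/mol, the gap of a pair by a median of 0.1 kcal/mol, signs left aside; eight of ten gaps keep within 0.2 kcal/mol; where the gap is called in electronic energy, in 226 pairs, the order holds in the zero-point-corrected energy in 208, turns in none and is too close to call in 18; this pair is one of those counted.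

As for a further pair of this class, the gap in the zero-point-corrected energy is estimated as the gap in electronic energy, plus or minus 0.2 kcal/mol in eight cases of ten; against a gap's 0.1 kcal/mol, a barrier's own median move is 0.7 kcal/mol: twice as much or more; the 0.2 kcal/mol comes from the spread of the gaps' moves and holds nothing of the error of the harmonic treatment.

With 0.1 kcal/mol, the move of this pair's gap lies within the 0.2 kcal/mol that eight of ten keep; the order of the two is too close to call in electronic energy and called in the zero-point-corrected energy, with the methoxymethyl member the lower.

How often such an estimate holds was counted on some computed cases of the class; for further cases it may hold less often.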